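Which bonds have to be made and broken in `CC(=O)[CH:2]=[N+:5]=[N-:1].CC/[CH:6]=[CH:9]/C=O>>CC[C@H:6]1[N:1]=[N:5][C@H:2](C(C)=O)[C@@H:9]1C=O`?

Two new bonds have to be made, C2-C9 and N1-C6. No bond is lost outright: C2-N5 drops to a single bond, and C9-C6 drops to a single bond.

The step drawn here, read from left to right, is a 1,3-dipolar cycloaddition of a diazo compound to an alkene.

Take the molecules one at a time. The diazo compound is `CC(=O)[CH:2]=[N+:5]=[N-:1]`. Its chain runs from a methyl group through the carbonyl carbon of a ketone to C2, a carbon that carries one hydrogen. C2 is double-bonded to N5, which bears the formal positive charge, and N5 is double-bonded to the terminal nitrogen N1, which bears the formal negative charge. The alkene is `CC/[CH:6]=[CH:9]/C=O`, an aldehyde with a trans double bond between C6 and C9. C6 carries an ethyl group and one hydrogen; C9 carries the formyl group and one hydrogen. Reading the labels across the arrow, C2 pairs with the formyl-bearing carbon C9, and N1 pairs with the ethyl-bearing carbon C6. The carbonyl groups of the ketone and the aldehyde stand unchanged on both sides of the arrow.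

The product is `CC[C@H:6]1[N:1]=[N:5][C@H:2](C(C)=O)[C@@H:9]1C=O`, with a new ring of five atoms: C2, N5, N1, C6 and C9 in that order. Neither nitrogen keeps a formal charge, and a double bond joins N1 and N5, as drawn in the diazo compound. C2 now holds the acetyl group, C9 the formyl group and C6 the ethyl group, each beside one hydrogen, and all three carbons are drawn as stereocentres.

Both barriers count from the separated molecules, at B3LYP-D3(BJ)/def2-SVP in the gas phase, with geometries and harmonic frequencies of that level; in this class two molecules meet at the saddle point.

Vibrations keep half a quantum each even at absolute zero: the zero-point energy; its change on the way to the saddle point goes into the barrier.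

In electronic energy 13.9 kcal/mol, with zero-point energy 15.4 kcal/mol: this reaction's correction comes to +1.5 kcal/mol.

Four in five of 641 counted reactions of the class show a correction from +1.2 kcal/mol to +2.0 kcal/mol, median +1.6 kcal/mol.

Among these reactions a correction of +1.6 kcal/mol brought the electronic barrier to the one with zero-point energy, within a margin of 0.4 kcal/mol, in at least four cases in five.

Here: 13.9 kcal/mol plus 1.6 kcal/mol makes 15.5 kcal/mol, against 15.4 kcal/mol computed: 0.1 kcal/mol apart, inside the margin.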